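`C/[N:4]=[C:7](\c1ccc(C2CC2)cc1)[N:6]=[N+:5]=[N-:9]`

How high is the barrier for this ring closure, and from where should I count it?

Start with what stands on the reacting atoms. N4 carries a methyl group. C7 carries a phenyl ring with a cyclopropyl group at its para position. N6 is also bonded to C7 and opens a chain of three nitrogens, N6, N5 and N9, with N9 at the free end. Here is the step as drawn: `C/[N:4]=[C:7](\c1ccc(C2CC2)cc1)[N:6]=[N+:5]=[N-:9]>>C[n:4]1[c:7](-c2ccc(C3CC3)cc2)[n:6][n:5][n:9]1`. As drawn, from left to right, this step is an azide-tetrazole ring closure. The new bond N4-N9 forms, and no bond breaks. The product holds a five-membered ring of four nitrogens and one carbon.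

From these structures, the forecaster mistakenly reasoned that N4 would need a rotation or inversion to bring its lone pair toward N9, though in the drawn E imine that lone pair already lies on the same side as the azide. The forecaster expected the linear azide to pay a further cost on bending into the cyclic transition state. It reasoned that the flexible nitrogen chain would ease these costs. The forecaster thought that the methyl group would help a bit by making N4 more nucleophilic, and that the remote cyclopropyl group would change little. The forecaster reasoned that an open azide with a high-energy dipolar unit would close clearly downhill to the ring.

For the numbers, energies are given in electronic energy at ωB97M-V/def2-TZVP//B3LYP-D3(BJ)/def2-SVP in the gas phase, unless something else is named, and a barrier is counted from the reactant at its lowest located minimum. In the calculation, the closure costs a 13.7 kcal/mol barrier in electronic energy above the reactant at its lowest located minimum at ωB97M-V/def2-TZVP//B3LYP-D3(BJ)/def2-SVP in the gas phase. The blind forecast of 17.0 kcal/mol for the barrier in electronic energy above the reactant at its lowest located minimum at ωB97M-V/def2-TZVP//B3LYP-D3(BJ)/def2-SVP in the gas phase was 3.3 kcal/mol too high.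

One molecule reacts here, so the count can also start at the end of the path itself. That starting point gives a 13.7 kcal/mol barrier in electronic energy above the minimum at the reactant end of the path at ωB97M-V/def2-TZVP//B3LYP-D3(BJ)/def2-SVP in the gas phase.

Now keep the geometries and change the method. With the saddle point and the minima on both sides kept as optimised at B3LYP-D3(BJ)/def2-SVP, the barrier in electronic energy above the reactant at its lowest located minimum in the gas phase comes to 12.9 kcal/mol at B3LYP-D3(BJ)/def2-SVP, 12.0 kcal/mol at B3LYP/6-31G(d), 14.5 kcal/mol at M06-2X/6-31G(d), 14.1 kcal/mol at ωB97X-D/6-311+G(d,p) and 13.7 kcal/mol at ωB97M-V/def2-TZVP. Three of those entries can be set directly against the starting value. Going from B3LYP-D3(BJ)/def2-SVP to B3LYP/6-31G(d)//B3LYP-D3(BJ)/def2-SVP, in electronic energy in the gas phase, moves the barrier, counted from the reactant at its lowest located minimum, by 0.9 kcal/mol, which counts as about the same. Next, going from B3LYP-D3(BJ)/def2-SVP to M06-2X/6-31G(d)//B3LYP-D3(BJ)/def2-SVP, in electronic energy in the gas phase, raises the barrier, counted from the reactant at its lowest located minimum, by 1.6 kcal/mol. The third comparison is this: going from B3LYP-D3(BJ)/def2-SVP to ωB97X-D/6-311+G(d,p)//B3LYP-D3(BJ)/def2-SVP, in electronic energy in the gas phase, raises the barrier, counted from the reactant at its lowest located minimum, by 1.2 kcal/mol.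

Last comes the surrounding medium, with the method held fixed. For toluene, going from the gas phase to a conductor-like polarizable continuum model of toluene at B3LYP-D3(BJ)/def2-SVP, in electronic energy, moves the barrier, counted from the reactant at its lowest located minimum, by 0.3 kcal/mol, which counts as about the same. The second model of toluene behaves this way: going from the gas phase to the SMD (solvation model based on density) continuum model of toluene at B3LYP-D3(BJ)/def2-SVP, in electronic energy, moves the barrier, counted from the reactant at its lowest located minimum, by 0.9 kcal/mol, which counts as about the same. For acetonitrile, going from the gas phase to a conductor-like polarizable continuum model of acetonitrile at B3LYP-D3(BJ)/def2-SVP, in electronic energy, moves the barrier, counted from the reactant at its lowest located minimum, by 0.6 kcal/mol, which counts as about the same. With the second model of acetonitrile, going from the gas phase to the SMD (solvation model based on density) continuum model of acetonitrile at B3LYP-D3(BJ)/def2-SVP, in electronic energy, lowers the barrier, counted from the reactant at its lowest located minimum, by 1.3 kcal/mol.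

That leaves the place where the step leads. The geometry's method gives a -18.3 kcal/mol reaction energy in electronic energy between the minima at the two ends of the path at B3LYP-D3(BJ)/def2-SVP in the gas phase. The path ends with a -23.6 kcal/mol reaction energy in electronic energy between the minima at the two ends of the path at ωB97M-V/def2-TZVP//B3LYP-D3(BJ)/def2-SVP in the gas phase. The two sides show a -23.6 kcal/mol reaction energy in electronic energy between the separate, relaxed molecules of the two sides at ωB97M-V/def2-TZVP//B3LYP-D3(BJ)/def2-SVP in the gas phase. The blind forecast of -10.0 kcal/mol for the reaction energy in electronic energy between the separate, relaxed molecules of the two sides at ωB97M-V/def2-TZVP//B3LYP-D3(BJ)/def2-SVP in the gas phase was 13.6 kcal/mol too high.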